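`C[C:7]#[N+:1][S-:3].COC(=O)O[CH:2]=[C:8](C)C`

Which bonds have to be made here, and which broken? Two have to be made, C7-C8 and S3-C2, and you can find their atoms in the reaction as drawn: `C[C:7]#[N+:1][S-:3].COC(=O)O[CH:2]=[C:8](C)C>>COC(=O)O[C@@H:2]1[S:3][N:1]=[C:7](C)[C:8]1(C)C`. As drawn, from left to right, this step is a 1,3-dipolar cycloaddition of a nitrile sulfide to an alkene.

Now take the partners one at a time. What is the nitrile sulfide, `C[C:7]#[N+:1][S-:3]`, as drawn? C7, N1 and S3 form a chain of three atoms, and a methyl group stands on C7. C7 and N1 share a triple bond. N1 carries a formal positive charge, S3 carries a formal negative charge, and N1 is the one neighbour of S3.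

And the alkene, `COC(=O)O[CH:2]=[C:8](C)C`? Look at its double bond, C8-C2, and you will see two different ends. C2 carries one hydrogen and the oxygen of a methyl carbonate group. C8 carries two methyl groups.

Which end meets which? S3 joins C2, the carbon with the oxygen on it, and C7 joins C8, the carbon with the two methyl groups.

What, then, becomes of the multiple bonds you started with? No bond breaks outright. C7-N1 drops to a double bond, and C8-C2 drops to a single bond.

What is new in the product, `COC(=O)O[C@@H:2]1[S:3][N:1]=[C:7](C)[C:8]1(C)C`? You now have a five-membered ring of C2, S3, N1, C7 and C8, and the formal charges are gone. C2 now bears S3, C8, its hydrogen and the carbonate oxygen, and it is drawn as a stereocentre. C8 now bears four carbon neighbours, and C7 keeps its methyl group.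

On geometries from B3LYP-D3(BJ)/def2-SVP throughout: electronic energies in the gas phase, with barriers from the separated molecules. From B3LYP/def2-SVP to B3LYP-D3(BJ)/def2-SVP this step's barrier goes from 18.5 kcal/mol to 8.2 kcal/mol: by -10.3 kcal/mol. In its class, 453 steps computed alike, the same change comes to -9.6 kcal/mol in the median and to between -11.5 kcal/mol and -7.5 kcal/mol in eight of ten: this step lies inside that span. In eight of ten or more of these steps the class's median, added to the barrier at B3LYP/def2-SVP, gave the barrier at B3LYP-D3(BJ)/def2-SVP to within 2.1 kcal/mol: on a next step of the class computed alike allow for that much. On this step itself 18.5 kcal/mol with the median added gives 8.9 kcal/mol, 0.7 kcal/mol from the 8.2 kcal/mol at B3LYP-D3(BJ)/def2-SVP: within that allowance.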